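Start with what you can read off the drawing: `O=c1o[cH:7][cH:2][cH:5][cH:9]1.COC[C:6](C(=O)OC)=[CH2:8]>>COC[C@:6]1(C(=O)OC)[C@@H:9]2C(=O)O[C@@H:7]([CH:2]=[CH:5]2)[CH2:8]1`. Which groups sit at the reacting atoms? In the ring on the left, C7 is bonded to the ring oxygen and C9 to the ring carbonyl carbon, and each of these two atoms carries one hydrogen, as do C2 and C5 between them. In the open-chain partner, C6 bears a methoxymethyl group and a methyl ester group, and C8 is a methylene end. As drawn, from left to right, this step is a Diels-Alder reaction of a 2-pyrone with an alkene.

What does the ring bring to the step? Walk around it and you count six atoms: the ring oxygen, C7, C2, C5, C9 and the carbonyl carbon. As drawn, its two carbon-carbon double bonds join C7 to C2 and C5 to C9, with a single bond between C2 and C5.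

Which atoms meet? Two bonds form, each from an end of that four-carbon stretch to an end of the alkene. C9-C6 forms on the carbonyl side of the ring, and C7-C8 forms on the oxygen side. C6-C8 drops to a single bond. So do C9-C5 and C2-C7, while C5-C2 rises to a double bond. The ring oxygen and the carbonyl carbon take part in none of these changes.

What is new in the product? You now have a six-membered carbon ring of C6, C9, C5, C2, C7 and C8, and C7 and C9 are bridgeheads joined by three bridges: C2 and C5, the oxygen and carbonyl unit, and C8 and C6.

Both barriers are electronic energies in the gas phase, counted from the separated molecules, on geometries from B3LYP-D3(BJ)/def2-SVP. At B3LYP/def2-SVP this step's barrier is 23.5 kcal/mol, at B3LYP-D3(BJ)/def2-SVP 10.6 kcal/mol: a move by -12.9 kcal/mol. Over 31 steps of the class, computed alike, that change has a median of -12.5 kcal/mol; its middle eight tenths run from -13.8 kcal/mol to -11.2 kcal/mol: this step lies inside that span. A next step of this class computed alike: its barrier at B3LYP/def2-SVP plus the class's median, give or take 1.3 kcal/mol, is what to expect at B3LYP-D3(BJ)/def2-SVP: it held in eight of ten or more of these steps. For this step the sum is 11.0 kcal/mol and the barrier at B3LYP-D3(BJ)/def2-SVP 10.6 kcal/mol: 0.4 kcal/mol apart, within the allowance.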